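`C/[C:3](N)=[N:5]\[CH:1]=[CH:6]\C`

Both reactants share one chain: C3 is doubly bonded to N5, N5 is singly bonded to C1, and C1 is doubly bonded to C6. C6 carries a methyl group and a hydrogen. C3 carries a methyl group and one further group, and that group is the only thing that changes: amino in `C/[CH:6]=[CH:1]/[N:5]=[C:3](\C)N`, hydroxy in `C/[CH:6]=[CH:1]/[N:5]=[C:3](\C)O`. The varied group therefore sits directly on a reacting atom, the very carbon that takes up the new bond. Set the reactant beside the product, `C[CH:6]1[CH:1]=[N:5][C:3]1(C)N` or `C[CH:6]1[CH:1]=[N:5][C:3]1(C)O`: C3-C6 forms, C3-N5 drops to a single bond, C1-N5 rises to a double bond, and C1-C6 drops to a single bond. The product is a four-membered ring in which C3 has four single bonds, one of them to the varied group.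

What would one make of this with the drawings alone? The forecaster reasoned that the group on C3 shares its lone pair with the neighbouring double bond to nitrogen in the reactant. It thought the amino group would be the stronger giver of that lone pair, so that the amino reactant should be the better stabilised one. The forecaster argued that this stabilisation would be given up as C3 becomes a saturated carbon, and that the group which gave more would forfeit more. It therefore expected the hydroxy member to have the lower barrier, with the gap between the two being a minor correction on a shared geometry.

A word on conventions: energies are given in electronic energy at B3LYP-D3/TZVP in the gas phase, unless something else is named, and a barrier is counted from the reactant as the data set optimised it on its own. The energies are the RGD1 data set's own, at B3LYP-D3/TZVP; the set assigned each saddle point to its reaction with a trained classifier and reports no path followed from any of them at a DFT level; bond orders and charges are ours, at B3LYP-D3(BJ)/def2-SVP on the data set's geometries. On which member comes to which barrier, the blind forecast that the hydroxy member would have the lower barrier holds: the barrier in electronic energy at B3LYP-D3/TZVP in the gas phase (above the reactant as the data set optimised it on its own) for the amino member, 42.3 kcal/mol, is higher than that for the hydroxy member, 36.4 kcal/mol. As for the size of the difference, the blind forecast of 2.0 kcal/mol for the gap by which the hydroxy member would lie below the other, both barriers taken in electronic energy at B3LYP-D3/TZVP in the gas phase (above the reactant as the data set optimised it on its own), came out 3.9 kcal/mol too small. Stated directly, the barrier in electronic energy at B3LYP-D3/TZVP in the gas phase (above the reactant as the data set optimised it on its own) of the hydroxy member lies 5.9 kcal/mol below that of the amino member.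

Now the two saddle points, each a ring of four reacting atoms. The group stands on C3. The bond to ask about is the new one, C3-C6: C3-C6 at the transition state of the amino member, 2.09 Å, and that bond at the transition state of the hydroxy member, 2.08 Å, are about the same. On where the saddle point lies between the two sides, the transition state is central in both members.

Next come the charges on the two carbons that join; the bond orders are of Wiberg's kind, in the IAO basis and the charges are IAO charges, at B3LYP-D3(BJ)/def2-SVP on the data set's geometries. At the carbon bearing the varied group, the charge on C3 at the transition state of the hydroxy member, 0.37 e, is more positive than that at the transition state of the amino member, 0.28 e. At the other terminus the calculation has C6 with a charge of -0.25 e at the transition state of the amino member and C6 with a charge of -0.23 e at the transition state of the hydroxy member.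

What remains is the energy of the ring against the open chain: the reaction energy in electronic energy at B3LYP-D3/TZVP in the gas phase (between the molecules of the two sides, each as the data set optimised it on its own) for the amino member, 20.9 kcal/mol, is higher than that for the hydroxy member, 15.1 kcal/mol.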